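Here is the step on the board: `C/[N:9]=[CH:2]/[CH:3]=[CH:5]\[O:8][C:1](=O)c1ccncc1>>C[N:9](/[CH:2]=[CH:3]\[CH:5]=[O:8])[C:1](=O)c1ccncc1`. The forecaster pictured the imine lone pair on N9 attacking C1 as the link from C1 to O8 loosened. Now read the two structures with me. In the reactant, C1 carries the pyridine ring and a carbonyl oxygen, and it is bonded to O8. N9 carries a methyl group and is doubly bonded to C2, and the chain runs on through C3 and C5 to O8. In the product, C1 sits on N9, and O8 is an aldehyde oxygen. N9-C1 forms and O8-C1 breaks. On the way, C2-C3 and C5-O8 each rise to a double bond, while N9-C2 and C3-C5 each drop to a single bond. As drawn, from left to right, this step is a 1,5-shift of an acyl group from oxygen to nitrogen.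

What would such a move cost? The forecaster reasoned that the electron-poor pyridine ring should make C1 a readier target. It expected the methyl on N9 to keep that nitrogen reasonably nucleophilic. It thought the enol oxygen would be a decent leaving group once the aldehyde conjugation developed. Against that, the forecaster argued that the imine nitrogen would be only a moderate nucleophile. The forecaster judged that the cyclic arrangement would force the attack to come roughly in the plane of the chain, away from the ideal line toward the carbonyl. The forecaster inferred its barrier from that balance of help and hindrance.

And the look of the saddle point? The forecaster pictured both partial bonds to C1 as stretched and similar, around a tetrahedral-like carbon. It expected N9-C1 to be slightly longer than O8-C1, since the forming bond should lag a little. The forecaster judged that the transition state should be central.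

Now to the calculation, and let us take the energy to begin with. Unless something else is named, an energy here is an electronic energy with zero-point energy at ωB97M-V/def2-TZVP on geometries from B3LYP-D3(BJ)/def2-SVP in the gas phase, and a barrier is counted from the reactant at its lowest located minimum. The climb comes out as a barrier of 12.8 kcal/mol in electronic energy with zero-point energy above the reactant at its lowest located minimum at ωB97M-V/def2-TZVP//B3LYP-D3(BJ)/def2-SVP in the gas phase. The blind forecast of 27.0 kcal/mol for the barrier in electronic energy with zero-point energy above the reactant at its lowest located minimum at ωB97M-V/def2-TZVP//B3LYP-D3(BJ)/def2-SVP in the gas phase came out 14.2 kcal/mol too high. Beside that climb stands a -3.0 kcal/mol reaction energy in electronic energy with zero-point energy between the separate, relaxed molecules of the two sides at ωB97M-V/def2-TZVP//B3LYP-D3(BJ)/def2-SVP in the gas phase.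

What do the distances look like? Take the forming bond: you have N9-C1 at 1.42 Å at the product end of the path and N9-C1 at 1.84 Å at the transition state. The forecast of 2.00 Å for N9-C1 came out 0.16 Å too long. The breaking bond gives you O8-C1 at 1.38 Å at the reactant end of the path and O8-C1 at 1.53 Å at the transition state. The forecast of 1.85 Å for O8-C1 came out 0.32 Å too long.

Next come the electrons. The charges are IAO charges and the bond orders are of Wiberg's kind, in the IAO basis, at B3LYP-D3(BJ)/def2-SVP. At the centre of the action you find N9-C1 with a bond order of 0.47 at the transition state and O8-C1 with a bond order of 0.71. Around the chain, the calculation shows C2-C3 with a bond order of 1.22 and C5-O8 with a bond order of 1.23. Beside them stand N9-C2 with a bond order of 1.66 and C3-C5 with a bond order of 1.57.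

What about the charges on the three reacting atoms? You can set N9 with a charge of -0.26 e at the reactant end of the path beside N9 with a charge of -0.17 e at the transition state. For the leaving oxygen you have O8 with a charge of -0.32 e at the reactant end of the path and O8 with a charge of -0.34 e at the transition state. The acyl carbon has C1 with a charge of 0.53 e at the reactant end of the path and C1 with a charge of 0.50 e at the transition state.

So where on the path does the saddle point stand? N9-C1 stands at 44% of its change in bond order, and O8-C1 stands at 28% of its change in bond order. By this measure the forming bond leads, so the guess that it would lag a little does not hold. The two forming and breaking bonds have made 36% of their change in bond order on average. The blind forecast that the transition state would be central does not hold: the transition state is early.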